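`CC/[CH:8]=[N+:9](\C)[CH2-:3].CO[C:5]#[C:1]C`

Notes on this step. The ring to keep in view has five atoms: C8, N9, C3, C5 and C1. Two of its links are still missing on the left side of the reaction. The step as drawn: `CC/[CH:8]=[N+:9](\C)[CH2-:3].CO[C:5]#[C:1]C>>CC[C@H:8]1[N:9](C)[CH2:3][C:5](OC)=[C:1]1C`. As drawn, from left to right, this step is a 1,3-dipolar cycloaddition of an azomethine ylide to an alkyne.

Left partner, atom by atom: N9 carries a methyl group and the formal positive charge. It is double-bonded to C8, which bears an ethyl group and one hydrogen, and single-bonded to C3, the methylene end, which holds the formal negative charge. Right partner: C5 and C1 are joined by the triple bond, with the methoxy group on C5 and a methyl group on C1.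

Now the right side of the drawing. C8-C1 forms and C3-C5 forms, and these two new bonds close the ring. C8-N9 drops to a single bond. C1-C5 drops to a double bond and sits inside the ring, with the methoxy group still on C5 and the methyl group still on C1. N9 is a neutral ring nitrogen with its methyl group, and C8 is a stereocentre with hydrogen, the ethyl group, N9 and C1 around it.

Conventions for what comes next: the setting, unless another is named: electronic energy, B3LYP-D3(BJ)/def2-SVP, the gas phase, with a barrier measured from the complex of the two partners. For the bonds, the charges are IAO charges and the bond orders are of Wiberg's kind, in the IAO basis.

How high is the barrier? The calculation gives a 4.8 kcal/mol barrier in electronic energy above the complex of the two partners at B3LYP-D3(BJ)/def2-SVP in the gas phase, and right beside it stands a 4.7 kcal/mol barrier in electronic energy above the complex of the two partners at ωB97M-V/def2-TZVP//B3LYP-D3(BJ)/def2-SVP in the gas phase.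

Where does the transition state lie? The transition state lies at 19% of the stretch of the path in which the bonds change. Read C8-C1 and C3-C5 there: the point at 19% of the stretch of the path in which the bonds change has an electronic energy at B3LYP-D3(BJ)/def2-SVP in the gas phase of 4.8 kcal/mol above the complex of the two partners, with 2.80 Å for C8-C1 (bond order 0.11), 2.51 Å for C3-C5 (0.15).

How far have the two forming bonds come at the transition state? The two forming bonds have made 13% of their change in bond order at the transition state, on average: by that measure (under 40% early, over 60% late) it is early; where it lies on the way, in per cent of the stretch, is another measure. Along the path the bonds change in one stage.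

C8 and C3 are the two ylide atoms to keep watching. What do C8-C1 and C3-C5 look like at the next point? The point at 51% of the stretch of the path in which the bonds change has an electronic energy at B3LYP-D3(BJ)/def2-SVP in the gas phase of 5.9 kcal/mol below the complex of the two partners, with 2.47 Å for C8-C1 (bond order 0.43), 1.97 Å for C3-C5 (0.60). The path goes on beyond the point at 51% of that stretch: the energy there is still 76.0 kcal/mol above the minimum at the product end of the path. For the whole step there is a reaction energy that comes to -81.9 kcal/mol in electronic energy between the minima at the two ends of the path at B3LYP-D3(BJ)/def2-SVP in the gas phase.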